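Question: for the hydrogen shift that turns `[CH2:6]=[CH:4]/[CH:2]=[CH:8]\[C@@H:3](C)O[Si](C)(C)C` into `C/C=C\C=C(/C)O[Si](C)(C)C`, how high is the barrier, and how does the number depend on the level at which the energy is taken?

Answer. One bond has to be made and one broken: H3-C6 forms and H3-C3 breaks. The labelled reaction is `C[Si](C)(C)O[C@H:3](C)/[CH:8]=[CH:2]\[CH:4]=[CH2:6]>>C[Si](C)(C)O/[C:3](C)=[CH:8]/[CH:2]=[CH:4]\[CH3:6]`. In the reactant, H3 sits on C3, the carbon that also carries a methyl group and the silyloxy oxygen. C3 is joined to C8, and the chain runs on through C2 and C4 to the terminal methylene carbon C6. The hydrogen therefore leaves one end of a five-carbon chain and arrives at the other end. The double bonds of the chain have to move along with it. C3-C8 rises to a double bond, and C2-C4 rises to a double bond. C8-C2 drops to a single bond, and C4-C6 drops to a single bond. The product is a diene again, now with the silyloxy oxygen on the doubly bonded C3 and with a methyl group where the methylene end was.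

The saddle point and the minima on both sides were optimised at B3LYP-D3(BJ)/def2-SVP; every other level is a single point on those geometries. Two things are open. By how much does the barrier differ at each of the other levels? And how high is it at each?

As a convention, energies are given in electronic energy at B3LYP-D3(BJ)/def2-SVP in the gas phase, unless something else is named, and a barrier is counted from the reactant at its lowest located minimum.

The shifts are taken before the barriers, starting with the level that keeps the basis set of the geometry's own level: in electronic energy in the gas phase, the change from B3LYP-D3(BJ)/def2-SVP to B3LYP/def2-SVP//B3LYP-D3(BJ)/def2-SVP raises the barrier, counted from the reactant at its lowest located minimum, by 1.8 kcal/mol. For the remaining level, in electronic energy in the gas phase, the change from B3LYP-D3(BJ)/def2-SVP to ωB97X-D/6-311+G(d,p)//B3LYP-D3(BJ)/def2-SVP raises the barrier, counted from the reactant at its lowest located minimum, by 3.2 kcal/mol.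

As for the heights themselves, in the same order of levels, the barrier in electronic energy above the reactant at its lowest located minimum in the gas phase, always with the saddle point and the minima on both sides as optimised at B3LYP-D3(BJ)/def2-SVP, comes to 32.3 kcal/mol at B3LYP-D3(BJ)/def2-SVP, 34.1 kcal/mol at B3LYP/def2-SVP and 35.5 kcal/mol at ωB97X-D/6-311+G(d,p).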